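`Fc1cccc([C@:4]23O[C@H:1]([CH:9]=[CH:2]2)[C:5](C(F)(F)F)=[C:6]3C(F)(F)F)c1>>Fc1cccc(-[c:4]2o[cH:1][cH:9][cH:2]2)c1.FC(F)(F)[C:5]#[C:6]C(F)(F)F`

`FC(F)(F)[C:5]1=[C:6](C(F)(F)F)[C@:4]2(c3ccccc3Cl)O[C@H:1]1[CH:9]=[CH:2]2>>FC(F)(F)[C:5]#[C:6]C(F)(F)F.Clc1ccccc1-[c:4]1o[cH:1][cH:9][cH:2]1`

The two reactions drawn here belong to one class: read from left to right, each is a retro-Diels-Alder loss of an alkyne from a 7-oxanorbornadiene to a furan.

Apart from handedness, the single change between the two drawings is the aryl group on C4: a 3-fluorophenyl ring in the 3-fluorophenyl member, a 2-chlorophenyl ring in the 2-chlorophenyl member. The bicyclic cores are drawn as mirror images, which does not affect the barriers; everything else is drawn identically, so the labels carry over and one account covers both. Fluorine stands meta to the ring carbon bonded to C4, chlorine ortho to it.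

The reactant is a bicycle with two bridgehead carbons, C1 and C4. Three bridges join them: a single oxygen atom, the C2-C9 alkene and the C5-C6 alkene. The two carbon bridges and the bridgeheads make up a six-membered carbocycle. C1 carries a hydrogen, C4 the aryl group, and C5 and C6 carry one trifluoromethyl group each.

Two bonds break: C4-C6 and C1-C5. No bond forms between atoms that start out unbonded. C5-C6 rises to a triple bond. C4-C2 and C9-C1 each rise to a double bond, and C2-C9 drops to a single bond. The bridging oxygen stays attached to C1 and C4, and with C9 and C2 these atoms make up the five-membered ring of the furan.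

The changed group is bonded directly to C4, an atom that loses a bond; the halogen itself stands on the aryl ring, outside the reacting atoms. The products for both members are the aryl furan, with the aryl group still on C4, and the alkyne built from C5 and C6.

Either member's barrier starts from the reactant at its lowest located minimum; the barriers are given in electronic energy, in the gas phase; no structure is optimised anew for either level: the geometries are those of B3LYP-D3(BJ)/def2-SVP; no lower barrier is named where the two lie within 1.0 kcal/mol.

The 3-fluorophenyl member comes to a barrier of 28.0 kcal/mol at B3LYP/def2-SVP, the 2-chlorophenyl member to one of 30.4 kcal/mol: the 3-fluorophenyl member has the lower barrier, by 2.4 kcal/mol.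

For the 3-fluorophenyl member the barrier at B3LYP-D3(BJ)/def2-SVP is 28.6 kcal/mol, for the 2-chlorophenyl member it is 30.8 kcal/mol; the 3-fluorophenyl member's is the lower by 2.2 kcal/mol.

Between B3LYP/def2-SVP and B3LYP-D3(BJ)/def2-SVP the two barriers move by +0.6 kcal/mol (the 3-fluorophenyl member) and +0.4 kcal/mol (the 2-chlorophenyl member): the gap (the 2-chlorophenyl member's barrier less the 3-fluorophenyl member's) goes from +2.4 kcal/mol to +2.2 kcal/mol and so moves by 0.2 kcal/mol.

Over 202 counted pairs, made of 157 reactions of this class, the median size of a barrier's move is 0.4 kcal/mol, that of a gap's move 0.2 kcal/mol; 0.4 kcal/mol or less is the move of eight gaps in ten; where the gap is called at B3LYP/def2-SVP, in 92 pairs, the order holds at B3LYP-D3(BJ)/def2-SVP in 88, turns in none and is too close to call in 4; this pair is one of those counted.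

Where a further pair of the class comes in, take the gap at B3LYP/def2-SVP as the estimate of the gap at B3LYP-D3(BJ)/def2-SVP, usually to within 0.4 kcal/mol; a single barrier is another matter: its median move, 0.4 kcal/mol, is at least twice the gap's, 0.2 kcal/mol; how true either level is lies outside these numbers.

This pair's own move of the gap, 0.2 kcal/mol, lies within the 0.4 kcal/mol that covers eight cases of ten; the 3-fluorophenyl member has the lower barrier at B3LYP/def2-SVP and at B3LYP-D3(BJ)/def2-SVP alike: the order holds.

How often such an estimate holds was counted on some computed cases of the class; for further cases it may hold less often.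

With the geometries unchanged, a better level, ωB97M-V/def2-TZVP, gives barriers of 35.7 kcal/mol for the 3-fluorophenyl member and 37.3 kcal/mol for the 2-chlorophenyl member.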